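`O=[N+:3]([O-])[C@:4](C1CC1)(C1OCCO1)[C:2](=[O:5])[O-:6]`

The carbon to start from is C4. It carries four groups: the nitro group through N3, the carboxylate carbon C2, a cyclopropyl group and a dioxolane ring. The cyclopropyl group is a ring of three carbons. The dioxolane ring has five atoms, two of them oxygen, and it is attached through the carbon that stands between those two oxygens. C2 bears O5 and O6: O5 is drawn with a double bond, while O6 is drawn with a single bond and a negative charge. N3 has a formal positive charge.

The step is drawn like this: `O=[N+:3]([O-])[C@:4](C1CC1)(C1OCCO1)[C:2](=[O:5])[O-:6]>>[O:5]=[C:2]=[O:6].[O-][N+:3]([O-])=[C:4](C1CC1)C1OCCO1`.

As drawn, from left to right, this step is a loss of carbon dioxide from a nitroacetate anion.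

Reading across the arrow, C2-C4 breaks. C2 leaves with O5 and O6 as carbon dioxide, and O6-C2 rises to a double bond. On the other fragment, C4-N3 rises to a double bond, and the double bond from N3 to oxygen drops to a single bond. N3 now holds two oxygens, each drawn with a negative charge, and C4 has three neighbours. The carbon dioxide is neutral, and the negative charge of the whole stands on this fragment.

Two conventions serve for all that comes: energies are given in electronic energy at B3LYP-D3(BJ)/ma-def2-SVP (with p functions on hydrogen) in a conductor-like polarizable continuum model of water and a barrier is counted from the minimum at the reactant end of the path, unless something else is named; the geometries were optimised in that medium too. Further, by bond order is meant the Wiberg bond order in the IAO basis. Along the path the bonds change in one stage.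

How far along the path does C2-C4 reach half of its change? C2-C4 reaches half of its change at 48% of the stretch of the path in which the bonds change.

The atoms to look at now are C2 and C4, the two ends of the bond that breaks. 52% into the stretch of the path in which the bonds change, the electronic energy at B3LYP-D3(BJ)/ma-def2-SVP (with p functions on hydrogen) in a conductor-like polarizable continuum model of water stands at 9.5 kcal/mol above the minimum at the reactant end of the path; C2-C4 is 2.11 Å long (bond order 0.37).

Where on the way does the transition state lie? 63% of the stretch of the path in which the bonds change lies before the transition state.

How high does it stand? The calculation gives a barrier of 9.9 kcal/mol above the minimum at the reactant end of the path, in electronic energy at B3LYP-D3(BJ)/ma-def2-SVP (with p functions on hydrogen) in a conductor-like polarizable continuum model of water. Beside it stands a barrier of 14.5 kcal/mol above the minimum at the reactant end of the path, in electronic energy at ωB97M-V/def2-TZVP//B3LYP-D3(BJ)/ma-def2-SVP (with p functions on hydrogen) in a conductor-like polarizable continuum model of water.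

And what kind of transition state is it, judged by the bonds? Judged by how far the bond change has come at the transition state, 69% (under 40% early, over 60% late), the transition state is late; the per cent of the stretch says where it lies on the way, which is another measure.

The same two atoms, C2 and C4, come up once more. 73% into the stretch of the path in which the bonds change, the electronic energy at B3LYP-D3(BJ)/ma-def2-SVP (with p functions on hydrogen) in a conductor-like polarizable continuum model of water stands at 9.5 kcal/mol above the minimum at the reactant end of the path; C2-C4 is 2.35 Å long (bond order 0.16). At 73% of that stretch the path is not yet at its end: the energy there lies 6.4 kcal/mol above the minimum at the product end of the path. The step has a reaction energy of 3.1 kcal/mol between the minima at the two ends of the path, in electronic energy at B3LYP-D3(BJ)/ma-def2-SVP (with p functions on hydrogen) in a conductor-like polarizable continuum model of water.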